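Which bonds change in the step `C[C:1](C)([OH:3])[CH2:9][O:2]N>>C[C:1](C)([O:2]N)[CH2:9][OH:3]`, and what barrier does the calculation give it? The reactant `C[C:1](C)([OH:3])[CH2:9][O:2]N` is a tertiary alcohol: C1 carries two methyl groups, the hydroxyl oxygen O3 and the methylene carbon C9. Next to it, C9 carries O2, the oxygen of an aminooxy group, whose nitrogen bears two hydrogens. Two carbon-oxygen bonds form and two carbon-oxygen bonds break: this step and the other members of its class, steps that start from one molecule, taken from two public data sets and computed anew, share this pattern of bonds. Membership goes by the changing bonds and by which of them share an atom, not by what else the molecule bears; the largest member has 9 non-hydrogen atoms. The four reacting atoms are the two neighbouring carbons, C1 and C9, joined to each other, and the two oxygens, O2 and O3. The bonds C1-O3 and C9-O2 break, and in the same step the bonds C1-O2 and C9-O3 form. Each of the two carbons gives up one oxygen and takes the other: C1 exchanges O3 for O2, and C9 exchanges O2 for O3. At the saddle point the reacting atoms form a ring of four atoms, in the sequence C1, O3, C9, O2. The product `C[C:1](C)([CH2:9][OH:3])[O:2]N` is an isomer, a primary alcohol: the tertiary carbon C1 now bears the aminooxy oxygen O2, and the methylene carbon C9 now bears the hydroxyl oxygen O3. Measured from the minimum at the reactant end of the path, the two barriers share one level, B3LYP-D3(BJ)/def2-SVP, which also gave geometries and harmonic frequencies; the gas counts as ideal, 1 atm, 298.15 K; in this class one molecule passes through the saddle point. To reach a free energy of activation the electronic barrier is corrected for zero-point energy, for thermal enthalpy and, through minus the temperature times its change, for entropy. A correction of -3.5 kcal/mol leads from this step's barrier of 79.6 kcal/mol in electronic energy to 76.1 kcal/mol in free energy. A lone molecule gives up neither its translation nor much of its rotation on the way up, so the entropy term stays small: -0.5 kcal/mol. 127 steps of the class are counted: their median correction is -3.5 kcal/mol, and four of five run from -4.9 kcal/mol to -2.6 kcal/mol; this step's correction lies inside that range. A margin of 1.4 kcal/mol around the electronic barrier less 3.5 kcal/mol took in at least four in five of these steps: keep it for a further step. For this step the median correction gives 76.1 kcal/mol, the computed barrier 76.1 kcal/mol: a gap of 0.0 kcal/mol, inside the margin.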